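`C1C[C:3](=[O+:9][O-:1])C1.Brc1ccc(C[SH:7])cc1`

The question: what does this step make and break, atom by atom, and where does it stand in its class between two ways of computing it?

On the left side, C3 of `C1C[C:3](=[O+:9][O-:1])C1` carries two ring methylene groups and a double bond to O9, and O9 carries O1, while S7 of `Brc1ccc(C[SH:7])cc1` carries H7 and a benzylic methylene group. The carbonyl oxide is built on a ring of four carbon atoms. The benzene ring of the thiol holds a bromine atom para to that methylene group. As drawn, O9 bears a formal positive charge and O1 a formal negative charge. On the right side stands `Brc1ccc(C[S:7][C:3]2([O:9][OH:1])CCC2)cc1`, a single neutral molecule made from the two on the left. The step drawn here, read from left to right, is an addition of the S-H bond of a single thiol molecule across a carbonyl oxide, computed in the gas phase.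

C3-S7 is a new bond, and S7 ends up between the benzylic methylene group and C3. O1-H7 is the second new bond: H7 passes from S7 to O1, and S7-H7 is lost. C3-O9 drops to a single bond, and the formal charges on O9 and O1 are gone on the product side. C3 now has four single bonds, to S7, to O9 and to the two ring methylene groups. The chain of O9, O1 and H7 is a hydroperoxy group on C3.

The comparison is of electronic energies in the gas phase; the geometries come from B3LYP-D3(BJ)/def2-SVP and stay the same at both levels; each reaction energy is taken between the separate, relaxed molecules of the two sides. This step's reaction energy reads -40.4 kcal/mol at B3LYP/def2-SVP and -50.4 kcal/mol at B3LYP-D3(BJ)/def2-SVP: a shift of -10.0 kcal/mol. In this class, with 92 steps counted, the shift has a median of -8.5 kcal/mol, eight of ten from -9.9 kcal/mol to -7.4 kcal/mol; this step, one of those counted, lies under that span. For a further step in this class, the class's rule gives that step's reaction energy at B3LYP-D3(BJ)/def2-SVP as the one at B3LYP/def2-SVP less 8.5 kcal/mol, give or take 1.4 kcal/mol, that span's farthest reach from its median; the margin is on the shift between the two levels alone, not on how accurate either level is. On this step: -40.4 kcal/mol less 8.5 kcal/mol gives -48.9 kcal/mol, where B3LYP-D3(BJ)/def2-SVP gives -50.4 kcal/mol, a gap of 1.5 kcal/mol, outside the margin; if the 8.5 kcal/mol is left out, the gap comes to 10.0 kcal/mol.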